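`O=c1o[cH:7][cH:1][cH:8][c:3]1C(F)(F)F.c1coc([C:2]#[CH:9])n1>>O=C1O[C@@H:7]2[CH:1]=[CH:8][C@@:3]1(C(F)(F)F)[C:2](c1ncco1)=[CH:9]2`

`O=c1o[cH:7][cH:1][cH:8][c:3]1C(F)(F)F.[CH:2]#[CH:9]>>O=C1O[C@H:7]2[CH:1]=[CH:8][C@:3]1(C(F)(F)F)[CH:2]=[CH:9]2`

The two reactions shown share their class: either one, taken from left to right as drawn, is a Diels-Alder reaction of a 2-pyrone with an alkyne.

Same in both members: the left-hand side holds the pyrone, a six-membered ring that runs from the carbonyl carbon through the ring oxygen to C7, C1, C8 and C3, with the trifluoromethyl group on C3. Beside it stands an alkyne, its triple bond between C2 and C9. The right-hand side holds one bicyclic molecule with C3 and C7 as bridgeheads. Three bridges join those two atoms: the carbonyl carbon with the ring oxygen, the pair C8 and C1, and the pair C2 and C9.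

Two bonds form, C3-C2 and C7-C9, and none breaks as drawn. C8-C1 rises to a double bond. C3-C8 drops to a single bond, and C1-C7 drops to a single bond. C2-C9 is triple on the left-hand side and double on the right-hand side.

The one group that changes stands on C2. The oxazol-2-yl member has an oxazol-2-yl group there, a five-membered ring with oxygen and nitrogen, attached through the carbon between those two atoms. The hydrogen member has a hydrogen atom in that place. On the left-hand side, the group sits on an alkyne carbon, directly on an atom whose bonds change. On the right-hand side it is still on C2, now a carbon of the new double-bond bridge, bonded to C9 and to the bridgehead C3.

What is compared throughout is the electronic reaction energy at B3LYP-D3(BJ)/def2-SVP; the structures of reactants and products were optimised once, in the gas phase, and both media use them; either member's reaction energy is a difference between the separate, relaxed molecules of the two sides: right-hand side less left-hand side; which member has the lower, that is the more negative, reaction energy is said only for differences above 1.0 kcal/mol. The reaction energies in the gas phase are -37.4 kcal/mol (the oxazol-2-yl member) and -38.8 kcal/mol (the hydrogen member); the hydrogen member's reaction energy is the lower of the two, by 1.4 kcal/mol. For the reaction energy in a conductor-like polarizable continuum model of acetonitrile the calculation returns -34.2 kcal/mol for the oxazol-2-yl member and -35.8 kcal/mol for the hydrogen member; the hydrogen member's reaction energy is the lower of the two, by 1.6 kcal/mol. On paper, the hydrogen member's reaction forwards and the oxazol-2-yl member's backwards add up to an exchange, whose energy is the hydrogen member's reaction energy less the oxazol-2-yl member's. As the medium changes, the oxazol-2-yl member's reaction energy shifts by +3.2 kcal/mol, the hydrogen member's by +3.0 kcal/mol: the difference goes from -1.4 kcal/mol to -1.6 kcal/mol, a change of 0.2 kcal/mol. For this class the count runs over 533 pairs, which draw on 315 reactions: 0.5 kcal/mol is the median size of a difference's change, 2.0 kcal/mol that of a reaction energy's shift; in eight pairs out of ten the change is 0.9 kcal/mol or less; 414 pairs can be ranked in the gas phase, and in the conductor-like model of acetonitrile the ranking is unchanged in 383, reversed in none and lost, as too close, in 31; that count includes this pair. Looking ahead to the next pair of this class, take the difference in the conductor-like model of acetonitrile to be its value in the gas phase: within 0.9 kcal/mol of that value eight times out of ten; of the 414 ranked pairs the ranking survives in 383; one reaction energy alone shifts by 2.0 kcal/mol in the median, at least double the 0.5 kcal/mol of a difference; agreement between the two settings is counted; the accuracy of the continuum model is a separate matter. This pair's own difference changes by 0.2 kcal/mol between the two settings, within the rule's 0.9 kcal/mol; and the hydrogen member keeps the lower reaction energy from the gas phase to the conductor-like model of acetonitrile.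

How often such an estimate holds was counted on some computed cases of the class; for further cases it may hold less often.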